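How high is the barrier of this step, when one saddle point can be quoted as several different numbers?

Look first at the groups around the reacting atoms in `C/[C:6](=[CH:4]/[C:5](C(F)(F)F)=[O:7])[O:8][C:3](=O)c1cccnc1>>C[C:6](/[CH:4]=[C:5](/C(F)(F)F)[O:7][C:3](=O)c1cccnc1)=[O:8]`. On the left, C3 is an acyl carbon that carries a carbonyl oxygen and a pyridine ring, and it is bound to O8. O8 sits on C6, which also bears a methyl group and is double-bonded to C4. C4 is joined to C5, which bears the trifluoromethyl group and the ketone oxygen O7. On the right, C3 sits on O7, and O8 is the ketone oxygen on C6. So O7-C3 forms and O8-C3 breaks. In the chain, C5-C4 rises to a double bond and C4-C6 drops to a single bond. C6-O8 rises to a double bond and O7-C5 drops to a single bond.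

As drawn, from left to right, this step is a 1,5-shift of an acyl group between the two oxygens of an enol ester of a 1,3-dicarbonyl compound.

From these structures the forecaster reasoned that an acyl transfer between neutral oxygens with no catalyst would be expensive. It reasoned that O7 would be a poor nucleophile because the trifluoromethyl group on C5 should weaken it. It expected C3 to need pyramidalizing and the chain to need a slight twist. The forecaster thought the pyridine ring would help a little by making C3 more electrophilic. For the overall balance, the forecaster reasoned that moving the ketone carbonyl away from the trifluoromethyl group would bring relief. It expected the oxygen on the fluorinated carbon to be a weaker donor into the ester carbonyl. The forecaster concluded that the relief would win and that the step would run downhill.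

Now for the energies, and one convention comes ahead of them: what follows is electronic energy at ωB97M-V/def2-TZVP on geometries from B3LYP-D3(BJ)/def2-SVP in the gas phase wherever nothing else is named, with each barrier counted from the reactant at its lowest located minimum.

The calculation places this saddle point at a barrier of 17.9 kcal/mol in electronic energy above the reactant at its lowest located minimum at ωB97M-V/def2-TZVP//B3LYP-D3(BJ)/def2-SVP in the gas phase. Concerning that height, the blind forecast of 29.0 kcal/mol for the barrier in electronic energy above the reactant at its lowest located minimum at ωB97M-V/def2-TZVP//B3LYP-D3(BJ)/def2-SVP in the gas phase was 11.1 kcal/mol too high.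

Now walk along the kinds of energy. The next entry is a barrier of 17.1 kcal/mol in electronic energy with zero-point energy above the reactant at its lowest located minimum at ωB97M-V/def2-TZVP//B3LYP-D3(BJ)/def2-SVP in the gas phase. After it comes a barrier of 16.7 kcal/mol in enthalpy above the reactant at its lowest located minimum at ωB97M-V/def2-TZVP//B3LYP-D3(BJ)/def2-SVP in the gas phase.

The free energy of activation is the difference in free energy between the saddle point and the reactant, the quantity that enters the rate of the step.

The harmonic treatment yields a barrier of 18.1 kcal/mol in free energy (harmonic, 1 atm) above the reactant at its lowest located minimum at ωB97M-V/def2-TZVP//B3LYP-D3(BJ)/def2-SVP in the gas phase. The treatment of low modes after Grimme yields a barrier of 17.7 kcal/mol in free energy (low modes after Grimme, 1 atm) above the reactant at its lowest located minimum at ωB97M-V/def2-TZVP//B3LYP-D3(BJ)/def2-SVP in the gas phase. A change of standard state brings a barrier of 18.1 kcal/mol in free energy (harmonic, 1 M) above the reactant at its lowest located minimum at ωB97M-V/def2-TZVP//B3LYP-D3(BJ)/def2-SVP in the gas phase. Its Grimme counterpart is a barrier of 17.7 kcal/mol in free energy (low modes after Grimme, 1 M) above the reactant at its lowest located minimum at ωB97M-V/def2-TZVP//B3LYP-D3(BJ)/def2-SVP in the gas phase.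

Finally, where does the step lead? The path ends with a reaction energy in electronic energy between the minima at the two ends of the path at ωB97M-V/def2-TZVP//B3LYP-D3(BJ)/def2-SVP in the gas phase that comes to -0.3 kcal/mol. A second calculation brings a reaction energy in electronic energy between the minima at the two ends of the path at B3LYP-D3(BJ)/def2-SVP in the gas phase that comes to 0.1 kcal/mol. A third count brings a reaction energy in electronic energy between the separate, relaxed molecules of the two sides at ωB97M-V/def2-TZVP//B3LYP-D3(BJ)/def2-SVP in the gas phase that comes to 0.2 kcal/mol. The blind forecast of -2.0 kcal/mol for the reaction energy in electronic energy between the separate, relaxed molecules of the two sides at ωB97M-V/def2-TZVP//B3LYP-D3(BJ)/def2-SVP in the gas phase was 2.2 kcal/mol too low.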